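Student: When this nitrile ylide meets the alkyne, which bonds change, and where on the path is the top of the climb?

Tutor: Let us begin with the drawing and read it slowly: `[CH:4]#[N+:1][CH2-:8].COC(OC)[C:5]#[CH:3]>>COC(OC)[C:5]1=[CH:3][CH2:8][N:1]=[CH:4]1`. In the left-hand molecule N1 has two neighbours and carries a formal positive charge. It is triple-bonded to C4, which bears one hydrogen, and it is joined to C8, a methylene end with the formal negative charge. In the second molecule C3 and C5 are the two alkyne carbons. C3 bears a hydrogen, and C5 bears a carbon with two methoxy groups on it, a group that appears unchanged on the right of the arrow. The step drawn here, read from left to right, is a 1,3-dipolar cycloaddition of a nitrile ylide to an alkyne.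

Now compare the two sides of the arrow. Two bonds form: C4-C5 and C8-C3. C5-C3 and N1-C4 are each drawn as a triple bond on the left and as a double bond on the right. Walk round the new ring: N1, C4, C5, C3, C8, and back to N1. The product as drawn has a five-membered ring with one nitrogen in it and no formal charges.

The drawing tells us what ends up joined to what. The path itself it leaves open. Where on that path does the transition state lie? In the calculation, the transition state comes at 27% of the stretch of the path in which the bonds change. Along the path the bonds change in one stage.

We need one convention for the new bonds: the bond orders are of Wiberg's kind, in the IAO basis. How far have the two forming bonds come at the transition state? Early or late is judged here by the bond orders: on average the two forming bonds have come 19% of their way at the transition state (early under 40%, late over 60%), which makes it early; the place on the way, in per cent of the stretch, is a second measure.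

The energies need a convention as well: what follows is electronic energy at B3LYP-D3(BJ)/def2-SVP in the gas phase wherever nothing else is named, with each barrier counted from the complex of the two partners. How high does the transition state stand? The calculation gives a 10.0 kcal/mol barrier above the complex of the two partners, in electronic energy at B3LYP-D3(BJ)/def2-SVP in the gas phase. Beside it stands an 11.2 kcal/mol barrier above the complex of the two partners, in electronic energy at ωB97M-V/def2-TZVP//B3LYP-D3(BJ)/def2-SVP in the gas phase.

Now keep your eye on the atom pairs C4 and C5, and C8 and C3, as we walk on along the path. 49% of the way along the stretch of the path in which the bonds change the electronic energy at B3LYP-D3(BJ)/def2-SVP in the gas phase lies 0.9 kcal/mol above the complex of the two partners; C4-C5 measures 2.12 Å (bond order 0.51), C8-C3 measures 2.29 Å (0.51). Stay with C4-C5 and C8-C3 for one further stop. 98% of the way along that stretch the energy lies at -72.4 kcal/mol; C4-C5 measures 1.54 Å (bond order 1.03), C8-C3 measures 1.67 Å (0.97). From the point at 98% of that stretch the energy has 17.7 kcal/mol yet to fall to the minimum at the product end of the path. The step has a reaction energy between the minima at the two ends of the path, in electronic energy at B3LYP-D3(BJ)/def2-SVP in the gas phase that comes to -90.1 kcal/mol.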